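Read from the structures, `CC[C:3]([CH:9]=[CH2:5])=[CH2:4].c1coc(C[CH:8]=[O:6])c1>>CC[C:3]1=[CH:9][CH2:5][O:6][C@H:8](Cc2ccco2)[CH2:4]1` sets an ethyl group on C3 of the diene, whose two ends are the methylene carbons C4 and C5, while C9, between C3 and C5, carries only hydrogen. The other partner has its reacting atoms in an aldehyde group: C8 is double-bonded to O6, carries one hydrogen and bears a methylene group that links it to a furan ring. Two new bonds are needed: C4-C8 forms at one end of the diene and C5-O6 forms at the other. Within the diene, C3-C9 rises to a double bond, while C4-C3 and C9-C5 each drops to a single bond. On the other partner, C8-O6 drops to a single bond. The product is a six-membered ring that holds O6 and the double bond C3-C9, with the ethyl group still on C3 and the furan-bearing methylene group on C8. As drawn, from left to right, this step is a hetero-Diels-Alder reaction of a diene with a heterodienophile. At the saddle point the reacting atoms form a ring of six atoms, and the shape is exo.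

The saddle point and the minima on both sides were optimised at B3LYP-D3(BJ)/def2-SVP. Every other level named below is a single point on those geometries. How high is the barrier at each of these levels? How far does the number differ from one level to the next, and what does the reaction energy come to at each? Here the level is B3LYP-D3(BJ)/def2-SVP in the gas phase, energies are told in electronic energy and a barrier is measured from the separated molecules, save where something else is named.

The shifts come in turn, each counted from the level of the geometry. Where only the basis set is exchanged, in electronic energy in the gas phase, the change from B3LYP-D3(BJ)/def2-SVP to B3LYP-D3(BJ)/def2-TZVP//B3LYP-D3(BJ)/def2-SVP raises the barrier, counted from the separated molecules, by 2.8 kcal/mol. Where another functional stands on that same basis set, in electronic energy in the gas phase, the change from B3LYP-D3(BJ)/def2-SVP to M06-2X/def2-TZVP//B3LYP-D3(BJ)/def2-SVP raises the barrier, counted from the separated molecules, by 5.7 kcal/mol. The remaining level brings a functional and a basis set of its own, and with it, in electronic energy in the gas phase, the change from B3LYP-D3(BJ)/def2-SVP to ωB97X-D/6-311+G(d,p)//B3LYP-D3(BJ)/def2-SVP raises the barrier, counted from the separated molecules, by 4.3 kcal/mol. The barriers themselves come next, in the same order of levels. As computed, the barrier in electronic energy above the separated molecules in the gas phase, always with the saddle point and the minima on both sides as optimised at B3LYP-D3(BJ)/def2-SVP, comes to 18.9 kcal/mol at B3LYP-D3(BJ)/def2-SVP, 21.7 kcal/mol at B3LYP-D3(BJ)/def2-TZVP, 24.6 kcal/mol at M06-2X/def2-TZVP and 23.2 kcal/mol at ωB97X-D/6-311+G(d,p).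

The reaction energies take the same order. Computed at the level of the geometry, the step has a reaction energy of -29.3 kcal/mol at B3LYP-D3(BJ)/def2-SVP in the gas phase, in electronic energy, between the separate, relaxed molecules of the two sides. Next comes a reaction energy of -23.3 kcal/mol at B3LYP-D3(BJ)/def2-TZVP//B3LYP-D3(BJ)/def2-SVP in the gas phase, in electronic energy, between the separate, relaxed molecules of the two sides. Then the calculation gives a reaction energy of -30.0 kcal/mol at M06-2X/def2-TZVP//B3LYP-D3(BJ)/def2-SVP in the gas phase, in electronic energy, between the separate, relaxed molecules of the two sides. The sequence closes with a reaction energy of -30.4 kcal/mol at ωB97X-D/6-311+G(d,p)//B3LYP-D3(BJ)/def2-SVP in the gas phase, in electronic energy, between the separate, relaxed molecules of the two sides.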